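One group changes, and I start there. The diene `[CH2:2]=[CH:7]/[CH:6]=[CH:1]/C(F)(F)F` carries a trifluoromethyl group on C1. The diene `C=C/C=C/C` carries a methyl group on that same atom. The partner `CO/[CH:9]=[CH:3]/C#N` stays as it is, with a methoxy group on C9 and a cyano group on C3.

I write out the step for one member: `FC(F)(F)/[CH:1]=[CH:6]/[CH:7]=[CH2:2].CO/[CH:9]=[CH:3]/C#N>>CO[C@@H:9]1[CH2:2][CH:7]=[CH:6][C@H:1](C(F)(F)F)[C@H:3]1C#N`. Two bonds form, C2-C9 and C1-C3. C1-C3 joins the carbon with the changed group to the carbon with the cyano group. C2-C9 joins the methylene end of the diene to the carbon with the methoxy group. C7-C6 rises to a double bond. C2-C7, C6-C1 and C9-C3 each drop to a single bond. The product holds a six-membered ring. So the changed group stands directly on an atom that gains a bond.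

That gives me my questions. What does the swap do to the barrier? What happens at each transition state, bond by bond? Where does the step end?

I need a convention for energies now: unless something else is named, an energy here is an electronic energy at ωB97M-V/def2-TZVP on geometries from B3LYP-D3(BJ)/def2-SVP in the gas phase, and a barrier is counted from the separated molecules. I take the barrier straight away. In the calculation, from the methyl member to the trifluoromethyl member the barrier in electronic energy above the separated molecules at ωB97M-V/def2-TZVP//B3LYP-D3(BJ)/def2-SVP in the gas phase goes up by 1.2 kcal/mol, from 25.1 kcal/mol to 26.3 kcal/mol.

Now each transition state. One more convention comes with it: the bond orders are of Wiberg's kind, in the IAO basis, at B3LYP-D3(BJ)/def2-SVP.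

The group sits on C1. The bond to ask about now is C1-C3. How far has it come in each member? The two members are about the same in the mean share of their change in bond order that the two forming bonds have made and the share of its change in bond order that C1-C3 has made, all at the transition state. I write that down as it stands and move on.

Next comes the bond at the other end of the diene, C2-C9. How far has it come? C2-C9 has made 43% of its change in bond order at the transition state of the trifluoromethyl member, and C2-C9 has made 48% of its change in bond order at the transition state of the methyl member.

Now I set the two new bonds against each other, in the member where the calculation allows it. At the transition state of the methyl member, C1-C3 is less advanced than C2-C9.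

How evenly do the bonds change in each member? In the computed structures, the synchronicity at the transition state of the methyl member, 0.81, is smaller than that at the transition state of the trifluoromethyl member, 0.93.

Where on the path does each saddle point stand? Here I simply commit to the result: the transition state is central in both members.

Now the end of the step. For the two products, the calculation finds that the reaction energy in electronic energy between the separate, relaxed molecules of the two sides at ωB97M-V/def2-TZVP//B3LYP-D3(BJ)/def2-SVP in the gas phase for the methyl member, -39.9 kcal/mol, and that for the trifluoromethyl member, -39.3 kcal/mol, are about the same.

One more look at the barrier remains, and I put it beside the one I already have. The barrier in electronic energy above the separated molecules at B3LYP-D3(BJ)/def2-SVP in the gas phase for the methyl member, 19.3 kcal/mol, and that for the trifluoromethyl member, 19.8 kcal/mol, are about the same.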